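Start with what the drawing offers. In `[H]/N=[C:2](/C)[NH2:9]`, C2 carries a methyl group, an imine nitrogen and the amino nitrogen N9. The partner, `N/[CH:6]=[CH:7]\N`, is a carbon-carbon double bond, C7-C6, with an amino group and one hydrogen on each end. In the product `[H]/N=[C:2](/C)[C@@H:6](N)[CH:7](N)[NH2:9]`, C2 keeps its methyl group and imine nitrogen but is now joined to C6, and C7 carries N9 as well as its own amino group. To a synthetic chemist, that reads as the double bond slipping into a carbon-nitrogen single bond. Two bonds form, C2-C6 and N9-C7, in the same step. C2-N9 breaks, and C7-C6 drops to a single bond.

At the saddle point, the reacting atoms C2, C6, C7 and N9 form a ring of four atoms. That saddle point and the minima on both sides were optimised at B3LYP-D3(BJ)/def2-SVP. How high is the barrier to this swap, and how far does the number differ when other levels are applied to these same geometries?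

What follows is electronic energy at B3LYP-D3(BJ)/def2-SVP in the gas phase wherever nothing else is named, with each barrier counted from the separated molecules. The step faces a barrier in electronic energy above the separated molecules at B3LYP-D3(BJ)/def2-SVP in the gas phase that comes to 43.5 kcal/mol. What does the dispersion term contribute? Next comes a single point on the same geometries, with a barrier in electronic energy above the separated molecules at B3LYP/def2-SVP//B3LYP-D3(BJ)/def2-SVP in the gas phase that comes to 50.7 kcal/mol. At B3LYP-D3(BJ)/def2-SVP, in electronic energy, the D3(BJ) dispersion term lowers the barrier, counted from the separated molecules, by 7.1 kcal/mol. And what about a level with another basis set as well? A further single point on those geometries brings a barrier in electronic energy above the separated molecules at ωB97M-V/def2-TZVP//B3LYP-D3(BJ)/def2-SVP in the gas phase that comes to 47.1 kcal/mol. Going from B3LYP-D3(BJ)/def2-SVP to ωB97M-V/def2-TZVP//B3LYP-D3(BJ)/def2-SVP, in electronic energy in the gas phase, raises the barrier, counted from the separated molecules, by 3.6 kcal/mol.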